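`C[CH:4]=[C:8]=O.O=[N+]([O-])c1cccc([CH:9]=[O:7])c1`

Both reactions start from the same aldehyde, `[O:7]=[CH:9]c1cccc([N+](=O)[O-])c1`, and from a ketene that carries one group on its terminal carbon, C4: a methyl group in `C[CH:4]=[C:8]=O` and a bromine atom in `O=[C:8]=[CH:4]Br`. Each product, `C[C@H:4]1[C:8](=O)[O:7][C@H:9]1c1cccc([N+](=O)[O-])c1` and `O=[C:8]1[O:7][C@H:9](c2cccc([N+](=O)[O-])c2)[C@@H:4]1Br`, is drawn with a four-membered ring. The new bonds are C4-C9 and C8-O7, while C4-C8 and C9-O7 each drop to a single bond. The varied group thus stands directly on an atom that gains a bond, and C8, the other ketene carbon, lies next to it. The nitroaryl group on C9 is common to both members.

The forecaster reasoned that the oxygen attack on C8 would push electron density onto C4. It expected bromine to stabilize that charge through its inductive pull and to make C8 more electrophilic. The forecaster expected a methyl group to do the opposite and to make the oxygen attack harder. The forecaster reasoned that the nitro group on the aldehyde would magnify the need for an electrophilic ketene. The forecaster concluded that the bromo member would have the lower barrier, and it guessed the width of the gap as well.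

Unless something else is named, an energy here is an electronic energy at ωB97M-V/def2-TZVP on geometries from B3LYP-D3(BJ)/def2-SVP in the gas phase, and a barrier is counted from the separated molecules. The order of the two members: the blind forecast that the bromo member would have the lower barrier holds: the barrier in electronic energy above the separated molecules at ωB97M-V/def2-TZVP//B3LYP-D3(BJ)/def2-SVP in the gas phase for the bromo member, 20.3 kcal/mol, is lower than that for the methyl member, 23.9 kcal/mol. As to the width of the gap, the blind forecast of 4.0 kcal/mol for the gap by which the bromo member would lie below the other, both barriers taken in electronic energy above the separated molecules at ωB97M-V/def2-TZVP//B3LYP-D3(BJ)/def2-SVP in the gas phase, came out 0.4 kcal/mol too large, which counts as a hit. The calculation finds that the barrier in electronic energy above the separated molecules at ωB97M-V/def2-TZVP//B3LYP-D3(BJ)/def2-SVP in the gas phase of the methyl member lies 3.6 kcal/mol above that of the bromo member.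

Now the two transition states, for which bond orders are Wiberg bond orders in the IAO basis and charges are IAO charges, at B3LYP-D3(BJ)/def2-SVP. In the optimised structures, the transition state is early in both members. At C4, the atom that carries the varied group, the charge on C4 at the transition state of the bromo member, -0.37 e, is more negative than that at the transition state of the methyl member, -0.26 e. Across the rest of the reacting centre, the two members are about the same in the mean share of their change in bond order that the two forming bonds have made, the charge on C8, the charge on C9, the charge on O7 and the synchronicity, all at the transition state. Within the methyl member, C8-O7 is further along than C4-C9 at the transition state of the methyl member.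

Taking the step through to its products, the reaction energy in electronic energy between the separate, relaxed molecules of the two sides at ωB97M-V/def2-TZVP//B3LYP-D3(BJ)/def2-SVP in the gas phase for the bromo member, -33.2 kcal/mol, and that for the methyl member, -32.4 kcal/mol, are about the same. For comparison, the barrier in electronic energy above the separated molecules at B3LYP-D3(BJ)/def2-SVP in the gas phase for the methyl member, 18.3 kcal/mol, is higher than that for the bromo member, 14.5 kcal/mol.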